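Bonds to make and break in `C/[C:2]([C:1](=[O:9])[N:4](C)C)=[CH:6]\N>>C[C:2](=[C:1]=[O:9])[C@@H:6](N)[N:4](C)C`: N4-C6 forms and N4-C1 breaks. C2-C6 drops to a single bond and C1-C2 rises to a double bond. Reading the two sides against each other, the dimethylamino group on the carbonyl carbon C1 ends up on C6, the carbon that carries the amino group, and C1 is left with double bonds to both C2 and O9. The methyl group on C2 stays where it is. At the saddle point, N4, C1, C2 and C6 form a ring of four atoms, and C1-O9 lies outside it.

The saddle point and the minima on both sides were optimised at B3LYP-D3(BJ)/def2-SVP in the gas phase; every other level in these notes is a single point on those geometries. What I want to pin down: how high does the saddle point stand above the reactant end of the path? How far does that number differ from level to level? And what does the reaction energy come to at each of them?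

House convention for these notes: unless something else is named, an energy here is an electronic energy at B3LYP-D3(BJ)/def2-SVP in the gas phase, and a barrier is counted from the minimum at the reactant end of the path. The step carries a 39.1 kcal/mol barrier in electronic energy above the minimum at the reactant end of the path at B3LYP-D3(BJ)/def2-SVP in the gas phase. I take the three single points in turn, the one with the same basis set to start with. The first of them shows a 39.9 kcal/mol barrier in electronic energy above the minimum at the reactant end of the path at B3LYP/def2-SVP//B3LYP-D3(BJ)/def2-SVP in the gas phase. The second gives a 41.2 kcal/mol barrier in electronic energy above the minimum at the reactant end of the path at M06-2X/def2-TZVP//B3LYP-D3(BJ)/def2-SVP in the gas phase. For the third, the step has a 39.9 kcal/mol barrier in electronic energy above the minimum at the reactant end of the path at ωB97M-V/def2-TZVP//B3LYP-D3(BJ)/def2-SVP in the gas phase.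

Now the reaction energies, in the same order of levels. The step carries a reaction energy in electronic energy between the minima at the two ends of the path at B3LYP-D3(BJ)/def2-SVP in the gas phase that comes to 29.2 kcal/mol. Beside it stands a reaction energy in electronic energy between the minima at the two ends of the path at B3LYP/def2-SVP//B3LYP-D3(BJ)/def2-SVP in the gas phase that comes to 29.9 kcal/mol. Next comes a reaction energy in electronic energy between the minima at the two ends of the path at M06-2X/def2-TZVP//B3LYP-D3(BJ)/def2-SVP in the gas phase that comes to 26.3 kcal/mol. Last comes a reaction energy in electronic energy between the minima at the two ends of the path at ωB97M-V/def2-TZVP//B3LYP-D3(BJ)/def2-SVP in the gas phase that comes to 25.7 kcal/mol.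

Back to the barrier, for the shifts against the geometry's own level, single point by single point. For the first, going from B3LYP-D3(BJ)/def2-SVP to B3LYP/def2-SVP//B3LYP-D3(BJ)/def2-SVP, in electronic energy in the gas phase, moves the barrier, counted from the minimum at the reactant end of the path, by 0.8 kcal/mol, which counts as about the same. For the second, going from B3LYP-D3(BJ)/def2-SVP to M06-2X/def2-TZVP//B3LYP-D3(BJ)/def2-SVP, in electronic energy in the gas phase, raises the barrier, counted from the minimum at the reactant end of the path, by 2.1 kcal/mol. For the third, going from B3LYP-D3(BJ)/def2-SVP to ωB97M-V/def2-TZVP//B3LYP-D3(BJ)/def2-SVP, in electronic energy in the gas phase, moves the barrier, counted from the minimum at the reactant end of the path, by 0.8 kcal/mol, which counts as about the same.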